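`[cH:6]1[cH:1][n:7][n:4][cH:10][n:11]1.[CH2:3]=[CH2:5]>>[CH:6]1=[N:11][C@@H:10]2[N:4]=[N:7][C@H:1]1[CH2:3][CH2:5]2`

`[cH:6]1[cH:1][n:7][n:4][cH:10][n:11]1.CS[CH:5]=[CH2:3]>>CS[C@@H:5]1[C@@H:10]2[N:4]=[N:7][C@@H:1]([CH:6]=[N:11]2)[CH2:3]1`

As drawn, from left to right, either reaction is a Diels-Alder reaction of an azine with an alkene or allene.

One group separates the two structures: C5 of the alkene carries a hydrogen atom in the hydrogen member and a methylthio group in the methylthio member, with the sulfur atom bonded directly to C5. The alkene is thus ethene in the hydrogen member and methyl vinyl sulfide in the methylthio member; its double bond is C3-C5, and C3 is a methylene end in each. The azine is the same triazine in both reactions, a six-membered ring running C6, C1, N7, N4, C10, N11, with a hydrogen atom on each of its three carbon atoms. C1 and C10 stand opposite each other in this ring. In each reaction two bonds form, C1-C3 and C10-C5, and no bond breaks. C3-C5 drops to a single bond, while N7-N4 and C6-N11 each rise to a double bond. The methylthio group stands on a reacting atom, C5, one end of the new bond C10-C5. Each product is bicyclic: the bridgeheads C1 and C10 are linked by three two-atom bridges, N7-N4, C6-N11 and C3-C5. In the methylthio member's product, the group stands next to the bridgehead C10.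

The two barriers have the same kind of zero: the separated molecules; the numbers compared are electronic energies in the gas phase; two barriers that lie 1.0 kcal/mol or less apart count as too close to call; no structure is optimised anew for either level: the geometries are those of B3LYP-D3(BJ)/def2-SVP.

At B3LYP-D3(BJ)/def2-SVP, the hydrogen member has a barrier of 14.9 kcal/mol and the methylthio member one of 17.7 kcal/mol; the gap is 2.8 kcal/mol, and the lower barrier is the hydrogen member's.

For the hydrogen member the barrier at B3LYP-D3(BJ)/def2-TZVP is 17.8 kcal/mol, for the methylthio member it is 21.8 kcal/mol; the hydrogen member's is the lower by 4.0 kcal/mol.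

From B3LYP-D3(BJ)/def2-SVP to B3LYP-D3(BJ)/def2-TZVP the hydrogen member's barrier moves by +2.9 kcal/mol and the methylthio member's by +4.1 kcal/mol; taken as the methylthio member's barrier less the hydrogen member's, the gap is +2.8 kcal/mol at B3LYP-D3(BJ)/def2-SVP and +4.0 kcal/mol at B3LYP-D3(BJ)/def2-TZVP, a move of 1.2 kcal/mol.

Over 406 counted pairs, made of 314 reactions of this class, barriers move by 4.3 kcal/mol in the median, gaps by 0.6 kcal/mol, each taken without its sign; in eight of ten pairs the gap moves by 1.3 kcal/mol at most; counted over the 254 pairs whose gap is called at B3LYP-D3(BJ)/def2-SVP: the same order at B3LYP-D3(BJ)/def2-TZVP in 203, the other order in none, too close to call in 51; this pair is among those counted.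

As for a further pair of this class, the gap at B3LYP-D3(BJ)/def2-TZVP is estimated as the gap at B3LYP-D3(BJ)/def2-SVP, plus or minus 1.3 kcal/mol in eight cases of ten; a barrier by itself moves by 4.3 kcal/mol in the median, at least twice as far as a gap (0.6 kcal/mol); none of these numbers says how accurate either level is.

With 1.2 kcal/mol, the move of this pair's gap lies within the allowance of 1.3 kcal/mol; the hydrogen member has the lower barrier at B3LYP-D3(BJ)/def2-SVP and at B3LYP-D3(BJ)/def2-TZVP alike: the order holds.

How often such an estimate holds was counted on some computed cases of the class; for further cases it may hold less often.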